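What sits beside the reacting atoms? In `N#CC[CH:10]=[CH2:1]` the double bond C1-C10 has a bare methylene end at C1, while C10 carries a methylene group that bears the cyano group. In `Clc1ccc([C:4](=[O:2])[O:3][OH:8])cc1` the outer oxygen O8 carries H8 and is bonded to O3. O3 is bonded to C4, which also bears the carbonyl oxygen O2 and a chlorinated benzene ring. The step as drawn is `N#CC[CH:10]=[CH2:1].Clc1ccc([C:4](=[O:2])[O:3][OH:8])cc1>>N#CC[C@H:10]1[CH2:1][O:8]1.Clc1ccc([C:4]([OH:2])=[O:3])cc1`.

The step drawn here, read from left to right, is an epoxidation of an alkene by a peracid (the Prilezhaev reaction).

What has to change? C1-O8 and C10-O8 form, H8-O2 forms, and O8-H8 and O8-O3 break. C1-C10 drops to a single bond, C4-O2 drops to a single bond, and O3-C4 rises to a double bond.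

How high should the barrier be? The forecaster reasoned that the cyano group would pull electron density from C10 and C1. An alkene so drained should be a poorer nucleophile toward the electrophilic peracid oxygen. The forecaster thought the chlorine would make the peroxide oxygen more electrophilic and the departing carboxylate more stable. That should help slightly. The forecaster concluded that the barrier should lie somewhat above that of a simple alkyl-substituted alkene. For the energy of the whole step, the forecaster reasoned that the weak oxygen-oxygen bond and a carbon-carbon pi bond would be traded for two carbon-oxygen sigma bonds and a strong oxygen-hydrogen bond. Closing the epoxide ring would take back some of this. The step should still run strongly downhill.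

First the terms of the count: unless something else is named, barriers are counted from the separated molecules and given in electronic energy, in the gas phase, at ωB97M-V/def2-TZVP//B3LYP-D3(BJ)/def2-SVP. The calculation arrives at a barrier that comes to 26.0 kcal/mol above the separated molecules, in electronic energy at ωB97M-V/def2-TZVP//B3LYP-D3(BJ)/def2-SVP in the gas phase.

The blind forecast of 17.0 kcal/mol for the barrier in electronic energy above the separated molecules at ωB97M-V/def2-TZVP//B3LYP-D3(BJ)/def2-SVP in the gas phase was 9.0 kcal/mol too low.

Is a bare electronic number enough? Zero-point energy is the vibrational energy that a molecule keeps even at absolute zero. Counted with it, the saddle point stands at a barrier that comes to 25.8 kcal/mol above the separated molecules, in electronic energy with zero-point energy at ωB97M-V/def2-TZVP//B3LYP-D3(BJ)/def2-SVP in the gas phase. Passing to enthalpy brings a barrier that comes to 25.7 kcal/mol above the separated molecules, in enthalpy at ωB97M-V/def2-TZVP//B3LYP-D3(BJ)/def2-SVP in the gas phase. Free energy brings a barrier that comes to 37.0 kcal/mol above the separated molecules, in free energy (harmonic, 1 atm) at ωB97M-V/def2-TZVP//B3LYP-D3(BJ)/def2-SVP in the gas phase. How much hangs on the low modes? Their treatment after Grimme gives a barrier that comes to 38.7 kcal/mol above the separated molecules, in free energy (low modes after Grimme, 1 atm) at ωB97M-V/def2-TZVP//B3LYP-D3(BJ)/def2-SVP in the gas phase. The standard state has to be named as well. With harmonic modes the step needs a barrier that comes to 35.1 kcal/mol above the separated molecules, in free energy (harmonic, 1 M) at ωB97M-V/def2-TZVP//B3LYP-D3(BJ)/def2-SVP in the gas phase. With the low modes after Grimme it needs a barrier that comes to 36.8 kcal/mol above the separated molecules, in free energy (low modes after Grimme, 1 M) at ωB97M-V/def2-TZVP//B3LYP-D3(BJ)/def2-SVP in the gas phase.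

From where is all this counted? The two partners can also start from their complex, and from that zero the step needs a barrier that comes to 29.7 kcal/mol above the complex of the two partners, in electronic energy at ωB97M-V/def2-TZVP//B3LYP-D3(BJ)/def2-SVP in the gas phase. In free energy the same zero yields a barrier that comes to 30.6 kcal/mol above the complex of the two partners, in free energy (harmonic, 1 M) at ωB97M-V/def2-TZVP//B3LYP-D3(BJ)/def2-SVP in the gas phase. Counted from the complex of the two partners the barrier in electronic energy at B3LYP-D3(BJ)/def2-SVP in the gas phase is 6.3 kcal/mol higher than counted from the separated molecules. The depth of the complex is no sharp number here: in a double-zeta basis close partners borrow each other's basis functions, and that lowers both the complex and the transition state by a few kcal/mol against the separated molecules.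

Where does the step lead? The path ends with a reaction energy that comes to -55.3 kcal/mol between the minima at the two ends of the path, in electronic energy at ωB97M-V/def2-TZVP//B3LYP-D3(BJ)/def2-SVP in the gas phase. The geometry method records a reaction energy that comes to -55.5 kcal/mol between the minima at the two ends of the path, in electronic energy at B3LYP-D3(BJ)/def2-SVP in the gas phase. The free molecules give a reaction energy that comes to -49.9 kcal/mol between the separate, relaxed molecules of the two sides, in electronic energy at ωB97M-V/def2-TZVP//B3LYP-D3(BJ)/def2-SVP in the gas phase.

The blind forecast of -55.0 kcal/mol for the reaction energy in electronic energy between the separate, relaxed molecules of the two sides at ωB97M-V/def2-TZVP//B3LYP-D3(BJ)/def2-SVP in the gas phase was 5.1 kcal/mol too low.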